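Let us put the step on the board: `CO[Si:5]OC.C[SiH:9](C)C1CC1>>CO[SiH:5](OC)[Si:9](C)(C)C1CC1`. Si5-Si9 forms, Si5-H9 forms, and Si9-H9 breaks. On the left, Si5 carries two methoxy groups, and Si9 carries two methyl groups, a cyclopropyl group and H9. The step drawn here, read from left to right, is an insertion of a silylene into the Si-H bond of a hydrosilane.

We want one thing from this board: how high is the barrier? Yet a single saddle point can carry several numbers, and we take that question in parts. What does the number become as we go from one kind of energy to the next? And what becomes of it when we keep the geometries and change the level?

We need a convention before any number goes up. What follows is electronic energy at ωB97M-V/def2-TZVP on geometries from B3LYP-D3(BJ)/def2-SVP in the gas phase, with each barrier counted from the separated molecules, wherever nothing else is named. On that convention the step has a barrier of 21.8 kcal/mol above the separated molecules, in electronic energy at ωB97M-V/def2-TZVP//B3LYP-D3(BJ)/def2-SVP in the gas phase.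

Now we walk along the kinds of energy. The first stop is a barrier of 22.2 kcal/mol above the separated molecules, in electronic energy with zero-point energy at ωB97M-V/def2-TZVP//B3LYP-D3(BJ)/def2-SVP in the gas phase. We note on the side that going from electronic energy to electronic energy with zero-point energy at B3LYP-D3(BJ)/def2-SVP in the gas phase moves the barrier, counted from the separated molecules, by 0.4 kcal/mol: the two values count as about the same. The next stop is a barrier of 22.0 kcal/mol above the separated molecules, in enthalpy at ωB97M-V/def2-TZVP//B3LYP-D3(BJ)/def2-SVP in the gas phase. Beside it we note that going from electronic energy to enthalpy at B3LYP-D3(BJ)/def2-SVP in the gas phase moves the barrier, counted from the separated molecules, by 0.2 kcal/mol: the two values count as about the same.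

Free energy comes next, and the board now shows a barrier of 34.5 kcal/mol above the separated molecules, in free energy (harmonic, 1 atm) at ωB97M-V/def2-TZVP//B3LYP-D3(BJ)/def2-SVP in the gas phase. Going from electronic energy to free energy (harmonic, 1 atm) at B3LYP-D3(BJ)/def2-SVP in the gas phase raises the barrier, counted from the separated molecules, by 12.7 kcal/mol. We then change the treatment of the low modes and write down a barrier of 35.6 kcal/mol above the separated molecules, in free energy (low modes after Grimme, 1 atm) at ωB97M-V/def2-TZVP//B3LYP-D3(BJ)/def2-SVP in the gas phase.

The last change on this row is the standard state. The standard state of a free energy for dissolved species is the reference concentration at which each species is counted, fixed by convention. The first entry for the new standard state is a barrier of 32.6 kcal/mol above the separated molecules, in free energy (harmonic, 1 M) at ωB97M-V/def2-TZVP//B3LYP-D3(BJ)/def2-SVP in the gas phase. The second entry is a barrier of 33.8 kcal/mol above the separated molecules, in free energy (low modes after Grimme, 1 M) at ωB97M-V/def2-TZVP//B3LYP-D3(BJ)/def2-SVP in the gas phase.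

Now we go back to electronic energy, keep the geometries, and change the level. With the saddle point and the minima on both sides kept as optimised at B3LYP-D3(BJ)/def2-SVP, the barrier in electronic energy above the separated molecules in the gas phase comes to 21.0 kcal/mol at B3LYP-D3(BJ)/def2-SVP, 22.9 kcal/mol at M06-2X/6-311+G(d,p), 21.0 kcal/mol at ωB97X-D/def2-TZVP and 21.8 kcal/mol at ωB97M-V/def2-TZVP. We read two of these against the level that gave the geometries. For one of them, in electronic energy in the gas phase, the change from B3LYP-D3(BJ)/def2-SVP to M06-2X/6-311+G(d,p)//B3LYP-D3(BJ)/def2-SVP raises the barrier, counted from the separated molecules, by 1.9 kcal/mol. For the other, in electronic energy in the gas phase, the change from B3LYP-D3(BJ)/def2-SVP to ωB97X-D/def2-TZVP//B3LYP-D3(BJ)/def2-SVP moves the barrier, counted from the separated molecules, by 0.0 kcal/mol: the two values count as about the same.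

Where does the path lead? On the right, Si5 is bonded to Si9 and the former H9, with both methoxy groups still in place. The step ends with a reaction energy that comes to -21.7 kcal/mol between the minima at the two ends of the path, in electronic energy at B3LYP-D3(BJ)/def2-SVP in the gas phase. It also has a reaction energy that comes to -21.1 kcal/mol between the minima at the two ends of the path, in electronic energy at ωB97M-V/def2-TZVP//B3LYP-D3(BJ)/def2-SVP in the gas phase.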